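`C=C/[C:6](c1cccc(Cl)c1)=[CH:9]\[CH:5]=[CH:7]/[CH3:3]`

Notes to self, so I can reconstruct this later. C6 carries a vinyl group and a chlorophenyl ring, with the chlorine meta to the point of attachment, and it is double-bonded to C9. Along the chain come C9, C5 and C7, each with one hydrogen of its own. C7 then carries a methyl group, C3, and one of the hydrogens on that methyl group is H3.

The step as drawn: `C=C/[C:6](c1cccc(Cl)c1)=[CH:9]\[CH:5]=[CH:7]/[CH3:3]>>C=C[C@H:6](c1cccc(Cl)c1)/[CH:9]=[CH:5]\[CH:7]=[CH2:3]`.

Reading across the arrow, the H3-C6 bond forms and H3-C3 breaks. C3-C7 and C5-C9 each rise to a double bond, while C7-C5 and C9-C6 each drop to a single bond. In the product, C6 holds the former H3, the vinyl group, the ring and a chain with a methylene end at C3.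

The step drawn here, read from left to right, is a [1,5]-sigmatropic hydrogen shift.

The saddle point and the minima on both sides were optimised at B3LYP-D3(BJ)/def2-SVP, and every other level here is a single point on those structures. What does it cost to carry H3 from C3 over to C6? What do the other levels give for the same structures? And where does the product side lie relative to the reactant?

One convention for these notes: the level is B3LYP-D3(BJ)/def2-SVP in the gas phase and the energies are given in electronic energy, unless something else is named; a barrier is counted from the reactant at its lowest located minimum.

Start with the barrier. The step carries a barrier in electronic energy above the reactant at its lowest located minimum at B3LYP-D3(BJ)/def2-SVP in the gas phase that comes to 40.8 kcal/mol. The single point that keeps the basis set yields a barrier in electronic energy above the reactant at its lowest located minimum at PBE0-D3(BJ)/def2-SVP//B3LYP-D3(BJ)/def2-SVP in the gas phase that comes to 39.0 kcal/mol. The remaining single point, which changes both functional and basis set, returns a barrier in electronic energy above the reactant at its lowest located minimum at ωB97X-D/6-311+G(d,p)//B3LYP-D3(BJ)/def2-SVP in the gas phase that comes to 42.2 kcal/mol.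

Now the two ends of the step. Going from the methyl-bearing diene to the product, the calculation gives a reaction energy in electronic energy between the separate, relaxed molecules of the two sides at B3LYP-D3(BJ)/def2-SVP in the gas phase that comes to 10.6 kcal/mol. The single point on the same basis set yields a reaction energy in electronic energy between the separate, relaxed molecules of the two sides at PBE0-D3(BJ)/def2-SVP//B3LYP-D3(BJ)/def2-SVP in the gas phase that comes to 10.8 kcal/mol. The remaining single point returns a reaction energy in electronic energy between the separate, relaxed molecules of the two sides at ωB97X-D/6-311+G(d,p)//B3LYP-D3(BJ)/def2-SVP in the gas phase that comes to 7.6 kcal/mol.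

Back to the barrier, to write down the shifts in the same order. For the single point on the same basis set, set against B3LYP-D3(BJ)/def2-SVP, PBE0-D3(BJ)/def2-SVP//B3LYP-D3(BJ)/def2-SVP lowers the barrier, counted from the reactant at its lowest located minimum, by 1.9 kcal/mol, both in electronic energy in the gas phase. For the remaining single point, set against B3LYP-D3(BJ)/def2-SVP, ωB97X-D/6-311+G(d,p)//B3LYP-D3(BJ)/def2-SVP raises the barrier, counted from the reactant at its lowest located minimum, by 1.4 kcal/mol, both in electronic energy in the gas phase.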